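`C(C)OC(=O)c1nnc(-c2ccccn2)n[c:7]1[O-:3].C[CH2:4][Br:1]`

Two bonds concern you here, O3-C4 and C4-Br1, and you read them off this drawing: `C(C)OC(=O)c1nnc(-c2ccccn2)n[c:7]1[O-:3].C[CH2:4][Br:1]>>[O:3]([CH2:4]C)[c:7]1nc(-c2ncccc2)nnc1C(OCC)=O.[Br-:1]`. O3-C4 forms and C4-Br1 breaks. The substrate carries a six-membered ring with three nitrogens. What is O3? It is the negatively charged oxygen bonded to ring carbon C7, and the ester group stands on the neighbouring ring carbon. And C4? It is the methylene carbon of the bromoethane, bonded to Br1. In the product O3 is bonded to both C7 and C4, and Br1 is a bromide ion. The change drawn is a substitution of halide by an aryloxide.

So how high is the barrier of this step? Is it one number? Which kind of energy do you quote, and from which zero do you count? You need a convention, and it is this: gas-phase electronic energy is meant, measured from the separated molecules, unless said otherwise. The energies and coordinates were produced by OrbMol v2, a neural network potential. On that convention this step has a barrier of 6.1 kcal/mol above the separated molecules, in electronic energy. A single initial conformer lies behind the barrier.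

Now change the kind of energy, from the bare electronic energy to free energy with low modes after Grimme. What does that treatment do? Each vibration's entropy is placed between that of a harmonic oscillator and that of a free rotor, the softer the vibration the closer to the rotor, while zero-point energy and enthalpy stay harmonic. Free energy (1 atm, 298 K, Grimme's treatment of low modes) instead of electronic energy lifts the barrier measured from the separated molecules by 12.8 kcal/mol. The free-energy figure for the step is a barrier of 18.9 kcal/mol above the separate molecules, in free energy.

What happens when you change the zero, and take the substrate and the bromoethane as a pair? The same saddle point then stands at a barrier of 17.2 kcal/mol above the two partners' complex, in electronic energy. How far apart are your two zeros? The electronic barrier is 11.1 kcal/mol higher from the partners' complex than from the separate molecules. And in free energy, for that pair, you quote a barrier of 18.0 kcal/mol above the two partners' complex, in free energy. The potential aims to copy ωB97M-V/def2-TZVPD.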